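`C/[N:9]=[CH:3]/[N-:8][N+:1]#[C:4]c1cccc(Cl)c1`

The bond to be made is C4-N9, and the drawing marks no bond to be broken. The step as drawn is `C/[N:9]=[CH:3]/[N-:8][N+:1]#[C:4]c1cccc(Cl)c1>>C[n:9]1[cH:3][n:8][n:1][c:4]1-c1cccc(Cl)c1`. The step drawn here, read from left to right, is a ring closure of an N-imidoyl nitrile imine to a 4H-1,2,4-triazole.

Read along the open chain of the reactant. A methyl group stands on N9, and N9 is joined by a double bond to C3, which carries a hydrogen. C3 is joined by a single bond to N8, which bears the formal negative charge. N8 is joined to N1, which bears the formal positive charge, and N1 is joined by a triple bond to C4. C4 carries the chlorophenyl ring, with the chlorine meta to the point of attachment.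

In the product the same atoms stand in a ring. N9 keeps its methyl group, C3 keeps its hydrogen, and C4 keeps the chlorophenyl ring. N1 and N8 are the two neighbouring ring nitrogens that carry no substituent, and the formal charges of the reactant are gone. The triazole drawn there has a five-membered ring.

C4 and N9 are the two ends of the chain. Open at this stage are the height of the climb to the transition state, its place along the path, and the progress of C4-N9 along the way. Throughout, what follows is electronic energy at B3LYP-D3(BJ)/def2-SVP in the gas phase, with each barrier counted from the minimum at the reactant end of the path, wherever nothing else is named. For the bonds, the bond orders are of Wiberg's kind, in the IAO basis and the charges are IAO charges.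

How high is the transition state? The calculation gives a barrier of 5.8 kcal/mol above the minimum at the reactant end of the path, in electronic energy at B3LYP-D3(BJ)/def2-SVP in the gas phase. Beside it stands a barrier of 4.6 kcal/mol above the minimum at the reactant end of the path, in electronic energy at ωB97M-V/def2-TZVP//B3LYP-D3(BJ)/def2-SVP in the gas phase.

Where on the path does the transition state lie? The transition state is reached at 18% of the stretch of the path in which the bonds change.

How far has the bond change come there? Judged by how far the bond change has come at the transition state, 12% (under 40% early, over 60% late), the transition state is early; the per cent of the stretch says where it lies on the way, which is another measure. The path has a single stage.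

The atoms to look at are C4 and N9. Once 24% of the stretch of the path in which the bonds change lies behind, the electronic energy at B3LYP-D3(BJ)/def2-SVP in the gas phase has come to 5.6 kcal/mol above the minimum at the reactant end of the path; C4-N9 measures 2.39 Å (bond order 0.24).

At what point of the stretch has C4-N9 changed by half? C4-N9 is half changed at 56% of the stretch of the path in which the bonds change.

C4 and N9 are again the atoms to look at. Once 98% of the stretch of the path in which the bonds change lies behind, the electronic energy at B3LYP-D3(BJ)/def2-SVP in the gas phase has come to 36.8 kcal/mol below the minimum at the reactant end of the path; C4-N9 measures 1.48 Å (bond order 1.12).

From the point at 98% of that stretch the energy has 15.9 kcal/mol yet to fall to the minimum at the product end of the path. The step as a whole has a reaction energy of -52.7 kcal/mol between the minima at the two ends of the path, in electronic energy at B3LYP-D3(BJ)/def2-SVP in the gas phase. On the same geometries the more reliable ωB97M-V/def2-TZVP gives this step a reaction energy of -61.2 kcal/mol.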